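Read off the drawing, three bonds form or break. `[H]/N=[CH:2]\[CH:7]=O.C/[CH:6]=[CH:3]\N>>[H]/N=[CH:2]\[CH:6](C)[CH:3](N)[CH:7]=O` One partner is an imine carbon joined directly to an aldehyde carbon; the other is an alkene with a methyl group at one end and an amino group at the other. C3-C7 forms, C6-C2 forms and C7-C2 breaks, which places the two alkene carbons between the imine and the aldehyde. In the calculation, at the reactant end of the path the two partners lie side by side in one complex.

The IAO charges on the labelled atoms, at B3LYP-D3(BJ)/def2-SVP, in e, each at the reactant end of the path, at the transition state and at the product end: C7 0.23, 0.17, 0.25; C2 0.01, -0.02, 0.04; C6 -0.23, -0.01, -0.13; C3 -0.02, -0.05, -0.04. C6 is the alkene carbon that carries the methyl group, and in the product it is bonded to the imine carbon. The computed charges show that C6 is more positive at the transition state than at either end of the path: by 0.22 e than at the reactant end, by 0.12 e than at the product end. Summed without regard to sign, the charge on the labelled atoms is smaller at the transition state than at either end of the path.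

Bond by bond, the Wiberg order (IAO basis, at B3LYP-D3(BJ)/def2-SVP) at the reactant end of the path, the transition state, the product end: C3-C7 0.02, 0.67, 0.96; C6-C2 0.01, 0.25, 0.99; C7-C2 1.00, 0.59, 0.00; C3-C6 1.74, 1.14, 0.95. C3-C7 joins the amino-bearing alkene carbon to the aldehyde carbon, while C6-C2 joins the methyl-bearing carbon to the imine carbon. At the four-membered ring of reacting atoms, of the bonds that form or break, C3-C7, which forms, has come furthest at the transition state, 69% of its change in bond order, and C6-C2, which forms, least, 25%. Over the bonds that form or break (C3-C7, C6-C2 and C7-C2), and not over those that only change their order, the synchronicity at the transition state comes to 0.73; at 1 all of them would have gone through the same share of their change in bond order. Reactant end of the path, transition state, product end: in that order, the sum of the Wiberg orders of the changing bonds that end at one atom: C6 (C6-C2 and C3-C6): 1.75, 1.39, 1.94, the transition state's the lowest of the three. Lowest at the transition state, by 0.10 or more against both ends, in 84, neither lowest nor highest by that much in 15, highest in 1: that is how the sum of the orders of an atom's changing bonds stands in every 100 labelled carbon and hydrogen atoms, in the steps computed for this set as this one was, that have two or more such bonds and are more positive at the transition state than at either end of the path; C6 is among the 84 with the lowest sum at the transition state. For this insertion of the alkene into the C7-C2 bond the calculation gives a barrier of 61.9 kcal/mol in electronic energy above the separated molecules at ωB97M-V/def2-TZVP//B3LYP-D3(BJ)/def2-SVP in the gas phase.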